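Read the drawing for what sits at the reacting atoms: `[CH:7]#[N+:2][S-:8].[CH2:6]=[O:1]>>[CH:7]1=[N:2][S:8][CH2:6][O:1]1`. As drawn, from left to right, this step is a 1,3-dipolar cycloaddition of a nitrile sulfide to a carbonyl group. Hydrogen is all that the two partners carry: one on C7, two on C6, none on N2, S8 or O1. The first partner, `[CH:7]#[N+:2][S-:8]`, is an open chain of three heavy atoms, with C7 triple-bonded to N2. As drawn, N2 bears a formal positive charge and S8 at the chain's end a formal negative charge. The second partner, `[CH2:6]=[O:1]`, is formaldehyde, with a double bond between C6 and O1. The right side holds one molecule, `[CH:7]1=[N:2][S:8][CH2:6][O:1]1`, a five-membered ring with no formal charges. Two bonds form: C7-O1 joins the carbon end of the chain to the carbonyl oxygen, and S8-C6 joins the sulfur end to the carbonyl carbon. O1-C6 drops to a single bond. C7-N2 is drawn triple on the left side and double on the right, which makes it the carbon-nitrogen double bond of the ring. The two reaction energies told here are taken between the separate, relaxed molecules of the two sides, as the product side's energy less the reactant side's; the class is one in which two molecules become one; everything here is at B3LYP-D3(BJ)/def2-SVP in the gas phase, the geometries and harmonic frequencies too; 298.15 K, every species an ideal gas at 1 atm. In electronic energy the reaction energy is -38.9 kcal/mol, in free energy -23.2 kcal/mol: this step's correction comes to +15.7 kcal/mol. +11.8 kcal/mol is the entropy term by itself: two freely moving molecules have become one, which trades translation and rotation for vibration; the remaining +3.9 kcal/mol of the correction comes from zero-point energy and thermal enthalpy. Over 22,021 computed steps of every class in which two molecules become one (up to 28 non-hydrogen atoms), +18.1 kcal/mol is the median correction, and from +16.1 kcal/mol to +19.7 kcal/mol lie four in five; so a step of no known class is estimated by its electronic reaction energy plus 18.1 kcal/mol, with 2.0 kcal/mol as the margin. The margin is too narrow for some kinds of joining, though, whose correction is only about 15 kcal/mol. In this one class 63 steps are counted: median correction +17.1 kcal/mol, four fifths of them between +15.7 kcal/mol and +18.1 kcal/mol; the step told here stands at the lower end of that range. On a further step of the class the estimate of the reaction energy in free energy is its electronic reaction energy plus 17.1 kcal/mol, give or take 1.4 kcal/mol (how far that range reaches from its median); it is the correction's spread that the margin measures: how accurate the reaction energy is at this level is another matter. Here the rule by the count of molecules yields -20.8 kcal/mol and the calculation -23.2 kcal/mol: a gap of 2.4 kcal/mol, outside that rule's margin of 2.0 kcal/mol. With the class's median instead, -38.9 kcal/mol plus 17.1 kcal/mol makes -21.8 kcal/mol, 1.4 kcal/mol away from the computed -23.2 kcal/mol, inside the class's margin of 1.4 kcal/mol; the nearer estimate is the class's. On the same geometries the more reliable ωB97M-V/def2-TZVP gives this step an electronic reaction energy of -46.2 kcal/mol.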